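`N#Cc1ccc([N:8]=[N+:2]=[N-:1])cc1.CC(=O)[C:6](C)=[CH2:9]`

Let us start with what sits on the reacting atoms. N8 of the azide carries a benzene ring with a cyano group para to it, and N2 and N1 run on from N8 as a bare chain. On the other partner, C6 bears a methyl group and an acetyl group, and C9 is a methylene end. Here is the reaction as drawn: `N#Cc1ccc([N:8]=[N+:2]=[N-:1])cc1.CC(=O)[C:6](C)=[CH2:9]>>CC(=O)[C@:6]1(C)[N:8](c2ccc(C#N)cc2)[N:2]=[N:1][CH2:9]1`. As drawn, from left to right, this step is a 1,3-dipolar cycloaddition of an azide to an alkene. Two bonds form, N8-C6 and N1-C9. The product has a five-membered ring.

What would we say before any calculation? The forecaster reasoned that the cyano group and the acetyl group left both partners poor in electrons. It expected the path with the acetyl carbonyl group s-trans to the reacting C6-C9 double bond to be among the lower-energy ones. The forecaster thought this path should still pay for lost azide stabilization and lost alkene conjugation. For the overall step, the forecaster reasoned that two pi bonds become two sigma bonds as a ring forms. It expected the lost azide stabilization and the new quaternary center to offset part of that gain.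

Now we need a convention. The setting, unless another is named: electronic energy, ωB97M-V/def2-TZVP//B3LYP-D3(BJ)/def2-SVP, the gas phase, with a barrier measured from the separated molecules. For the saddle point, the calculation finds a 16.9 kcal/mol barrier at ωB97M-V/def2-TZVP//B3LYP-D3(BJ)/def2-SVP in the gas phase, in electronic energy, above the separated molecules. The blind forecast of 17.0 kcal/mol for the barrier in electronic energy above the separated molecules at ωB97M-V/def2-TZVP//B3LYP-D3(BJ)/def2-SVP in the gas phase came out 0.1 kcal/mol too high, which counts as a hit.

Let us walk through the kinds of energy. With zero-point energy, we have a 17.8 kcal/mol barrier at ωB97M-V/def2-TZVP//B3LYP-D3(BJ)/def2-SVP in the gas phase, in electronic energy with zero-point energy, above the separated molecules. The enthalpy of activation is the heat taken up in reaching the saddle point at constant pressure, with vibrational and thermal terms included. On the board that entry reads as a 17.4 kcal/mol barrier at ωB97M-V/def2-TZVP//B3LYP-D3(BJ)/def2-SVP in the gas phase, in enthalpy, above the separated molecules. Free energy comes next, and we write down a 30.5 kcal/mol barrier at ωB97M-V/def2-TZVP//B3LYP-D3(BJ)/def2-SVP in the gas phase, in free energy (harmonic, 1 atm), above the separated molecules. Going to the other standard state gives a 28.6 kcal/mol barrier at ωB97M-V/def2-TZVP//B3LYP-D3(BJ)/def2-SVP in the gas phase, in free energy (harmonic, 1 M), above the separated molecules. Treating the low modes after Grimme brings a 31.6 kcal/mol barrier at ωB97M-V/def2-TZVP//B3LYP-D3(BJ)/def2-SVP in the gas phase, in free energy (low modes after Grimme, 1 atm), above the separated molecules. With that treatment and the other standard state, we stand at a 29.7 kcal/mol barrier at ωB97M-V/def2-TZVP//B3LYP-D3(BJ)/def2-SVP in the gas phase, in free energy (low modes after Grimme, 1 M), above the separated molecules.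

Where do we start the count? Counted from the complex of the two partners the barrier in electronic energy at B3LYP-D3(BJ)/def2-SVP in the gas phase is 8.5 kcal/mol higher than counted from the separated molecules. The depth of the complex is no sharp number here: in a double-zeta basis close partners borrow each other's basis functions, and that lowers both the complex and the transition state by a few kcal/mol against the separated molecules. Now back to the saddle point. The calculation has a 23.8 kcal/mol barrier at ωB97M-V/def2-TZVP//B3LYP-D3(BJ)/def2-SVP in the gas phase, in electronic energy, above the complex of the two partners. In free energy, the same zero gives a 24.9 kcal/mol barrier at ωB97M-V/def2-TZVP//B3LYP-D3(BJ)/def2-SVP in the gas phase, in free energy (low modes after Grimme, 1 M), above the complex of the two partners.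

Where does the step lead? The path ends with a -22.9 kcal/mol reaction energy at ωB97M-V/def2-TZVP//B3LYP-D3(BJ)/def2-SVP in the gas phase, in electronic energy, between the minima at the two ends of the path. Our geometry level shows a -18.3 kcal/mol reaction energy at B3LYP-D3(BJ)/def2-SVP in the gas phase, in electronic energy, between the minima at the two ends of the path. The two sides carry a -29.8 kcal/mol reaction energy at ωB97M-V/def2-TZVP//B3LYP-D3(BJ)/def2-SVP in the gas phase, in electronic energy, between the separate, relaxed molecules of the two sides. The blind forecast of -22.0 kcal/mol for the reaction energy in electronic energy between the separate, relaxed molecules of the two sides at ωB97M-V/def2-TZVP//B3LYP-D3(BJ)/def2-SVP in the gas phase came out 7.8 kcal/mol too high.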